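`O=[C:6]1[CH:7]=[C:4](Cl)[C@@H:2]1Oc1ccccc1`

C2 carries a phenoxy group and a hydrogen, and it is bonded to the carbonyl carbon C6 and to C4, which carries the chlorine. C7 has one hydrogen, a single bond to C6 and a double bond to C4. The drawn reactant `O=[C:6]1[CH:7]=[C:4](Cl)[C@@H:2]1Oc1ccccc1` is a four-membered ring. The second path starts from `O=[C:6]1[CH:7]=[C:4](Cl)[C@H:2]1Oc1ccccc1`, the same ring with the opposite configuration drawn at C2. The two drawings are mirror images, and either enantiomer can take either path.

What has to change when this ring opens? C6-C2 breaks, C6-C7 rises to a double bond, C4-C2 rises to a double bond and C7-C4 drops to a single bond. Both paths make these same changes, and each ends in a ketene. They part at the geometry about C4-C2: one path ends in the Z-alkene `O=C=C/C(Cl)=C/Oc1ccccc1`, the other in the E-alkene `O=C=C/C(Cl)=C\Oc1ccccc1`.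

What might separate two paths that share every bond change? The forecaster pictured the phenoxy group turning outward on the way to the Z-alkene and inward on the way to the E-alkene. It reasoned that an inward turn would push an oxygen lone pair into the electrons of the breaking bond and raise the barrier. It argued that an outward turn would let that lone pair donate into the empty antibonding orbital of the same bond. An inward turn should also bring the phenoxy group up against C7 and the carbonyl oxygen. The forecaster expected that the Z-alkene path would have the lower barrier, and it guessed a figure for the gap.

Energies are given in electronic energy at ωB97M-V/def2-TZVP//B3LYP-D3(BJ)/def2-SVP in the gas phase, unless something else is named, and a barrier is counted from the reactant at its lowest located minimum. The blind forecast that the Z-alkene path would have the lower barrier holds: the barrier in electronic energy above the reactant at its lowest located minimum at ωB97M-V/def2-TZVP//B3LYP-D3(BJ)/def2-SVP in the gas phase on the E-alkene path, 34.0 kcal/mol, is higher than that on the Z-alkene path, 24.3 kcal/mol. As for the size of the gap, the blind forecast of 8.0 kcal/mol for the gap by which the Z-alkene path would lie below the other, both barriers taken in electronic energy above the reactant at its lowest located minimum at ωB97M-V/def2-TZVP//B3LYP-D3(BJ)/def2-SVP in the gas phase, came out 1.7 kcal/mol too small, which counts as a hit.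

How do the two paths stand in the end? Set directly against each other, the barrier in electronic energy above the reactant at its lowest located minimum at ωB97M-V/def2-TZVP//B3LYP-D3(BJ)/def2-SVP in the gas phase of the Z-alkene path lies 9.7 kcal/mol below that of the E-alkene path. The Z-alkene path is favoured over the E-alkene path, of the paths computed.

How far does this hang on the level of theory? For the method used for the geometries, the barrier in electronic energy above the reactant at its lowest located minimum at B3LYP-D3(BJ)/def2-SVP in the gas phase on the Z-alkene path, 19.9 kcal/mol, is lower than that on the E-alkene path, 30.4 kcal/mol.

Do the two products stand apart as well? The reaction energy in electronic energy between the separate, relaxed molecules of the two sides at ωB97M-V/def2-TZVP//B3LYP-D3(BJ)/def2-SVP in the gas phase on the Z-alkene path, -0.8 kcal/mol, is higher than that on the E-alkene path, -2.4 kcal/mol.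

That leaves the transition states themselves. Bond orders are Wiberg bond orders in the IAO basis and charges are IAO charges, at B3LYP-D3(BJ)/def2-SVP. Where do they stand along the path? The transition state is central in both paths.

Next come the two carbons of the breaking bond. At C2, the carbon that bears the phenoxy group, the charge on C2 at the E-alkene transition state, -0.05 e, and that at the Z-alkene transition state, -0.03 e, are about the same. The other carbon is C6, the carbonyl carbon. The charge on C6 at the E-alkene transition state, 0.42 e, is more positive than that at the Z-alkene transition state, 0.37 e.

Does the charge on C6 go along with the barrier here?

In this pair the lower barrier in electronic energy above the reactant at its lowest located minimum at ωB97M-V/def2-TZVP//B3LYP-D3(BJ)/def2-SVP in the gas phase goes with the less positive charge on C6 at the transition state.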